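`FC(F)(F)C(F)(F)[CH:10]=[CH2:5].C[C:4](=[O:9])[O:1][OH:8]>>FC(F)(F)C(F)(F)[C@@H:10]1[CH2:5][O:8]1.C[C:4]([OH:9])=[O:1]`

`FC(F)(F)C(F)(F)[CH:10]=[CH2:5].FC(F)(F)[C:4](=[O:9])[O:1][OH:8]>>FC(F)(F)C(F)(F)[C@@H:10]1[CH2:5][O:8]1.FC(F)(F)[C:4]([OH:9])=[O:1]`

As drawn, from left to right, either reaction is an epoxidation of an alkene by a peracid (the Prilezhaev reaction).

What stays the same in both reactions is the alkene and the set of bonds that change. The alkene is a terminal one: C5 is its methylene end, and C10 carries one hydrogen and a pentafluoroethyl group. The partner in each reaction is a peracid, in which the carbonyl carbon C4 bears the doubly bonded O9 and the singly bonded O1, and O1 is joined through the peroxide link to O8, which carries H8. In the methyl member this peracid is peracetic acid; in the trifluoromethyl member it is trifluoroperacetic acid. In both members, C5-O8 and C10-O8 form, H8-O9 forms, and O8-H8 and O8-O1 break. C5-C10 drops to a single bond. In the peracid, C4-O9 drops to a single bond and O1-C4 rises to a double bond. The one group that is changed is the substituent on C4: methyl in the methyl member, trifluoromethyl in the trifluoromethyl member. That group is attached to C4, which keeps its three neighbours, and O1 and O9, each of which loses or gains a bond, lie next to C4. The products of both members include the same epoxide, a three-membered ring bearing the pentafluoroethyl group. The second product is a carboxylic acid: acetic acid from the methyl member, trifluoroacetic acid from the trifluoromethyl member.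

Gaps of 1.0 kcal/mol or less are left uncalled; electronic energy and the level B3LYP-D3(BJ)/def2-SVP apply to every barrier here; for either member a barrier is the height above the separated molecules; one set of geometries, from the gas phase, serves both media.

For the methyl member the barrier in the gas phase is 17.9 kcal/mol, for the trifluoromethyl member it is 13.4 kcal/mol; the trifluoromethyl member's is the lower by 4.5 kcal/mol.

In a conductor-like polarizable continuum model of acetonitrile the calculation gives 16.5 kcal/mol for the methyl member and 10.3 kcal/mol for the trifluoromethyl member; the gap is 6.2 kcal/mol, and the lower barrier is the trifluoromethyl member's.

Going from the gas phase to the conductor-like model of acetonitrile, the barrier of the methyl member moves by -1.4 kcal/mol, that of the trifluoromethyl member by -3.1 kcal/mol; with its sign, as the trifluoromethyl member's barrier less the methyl member's, the gap reads -4.5 kcal/mol and then -6.2 kcal/mol: a move of 1.7 kcal/mol.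

Among 539 counted pairs that 397 reactions of the class form, a gap moves by 0.5 kcal/mol in the median where a barrier moves by 1.7 kcal/mol (sizes alone), and by 1.3 kcal/mol or less in eight pairs of ten; among the 380 pairs with a called gap in the gas phase the order is the same in the conductor-like model of acetonitrile for 320, the other way round for 3 and too close to call for 57; this pair is one of those counted.

With a further pair of the class in view, the estimate of the gap in the conductor-like model of acetonitrile is the gap in the gas phase, to within 1.3 kcal/mol in eight cases of ten; the barriers themselves move at least twice as far: 1.7 kcal/mol in the median against 0.5 kcal/mol; what is counted is what the change of medium does to a pair's gap, not the error of the continuum model.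

Worked on this pair: a move of 1.7 kcal/mol, beyond the allowance of 1.3 kcal/mol; the trifluoromethyl member has the lower barrier in the gas phase and in the conductor-like model of acetonitrile alike: the order holds.

How often such an estimate holds was counted on some computed cases of the class; for further cases it may hold less often.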